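What could the forecaster see, and what could it not? The forecaster saw the drawn structures and the bonds that change, and it saw no number of the calculation. The reaction as drawn is `O=C1CC[N+:8](=[CH2:1])[N-:5]1.CS(=O)(=O)[C:3](C)=[CH2:2]>>CS(=O)(=O)[C@:3]1(C)[N:5]2C(=O)CC[N:8]2[CH2:1][CH2:2]1`. The step drawn here, read from left to right, is a 1,3-dipolar cycloaddition of an azomethine imine to an alkene. Partner A is `[CH2:1]=[N+:8]1CCC(=O)[N-:5]1`, which bears C1, N5 and N8, and partner B is `[CH2:2]=[C:3](C)S(C)(=O)=O`, which bears C2 and C3.

What stands in the structures? In partner A, C1 is a methylene end double-bonded to the ring nitrogen N8, which carries the formal positive charge. N5 is joined to N8 and to the carbonyl carbon of the ring, and it carries the formal negative charge. In partner B, C2 is a terminal methylene, and C3 carries a methyl group and a methylsulfonyl group. Two bonds form, C1-C2 and N5-C3. C1-N8 drops to a single bond, and C2-C3 drops to a single bond. C3 becomes a quaternary carbon in the product.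

How long should the new bonds be at the transition state? The forecaster reasoned that the sulfonyl group would draw electron density from the alkene and lower its empty orbital. It mistakenly expected the filled orbital of the dipole to be largest on C1, though in an azomethine imine it is largest on the end nitrogen, here N5, and from that mistaken premise it reasoned that the main interaction should be that of C1 with the terminal carbon C2. It reasoned that N5-C3 would form at a carbon becoming quaternary between a methyl and a sulfonyl group. The loss of the delocalization of the nitrogen lone pair into the carbonyl should also keep that bond from tightening. The forecaster concluded that N5-C3 would stay the longer of the two bonds.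

What should the transition state look like? The forecaster reasoned that both forming bonds would still be long there, and it concluded that the transition state would be early.

And how high should the barrier be? The forecaster reasoned that the sulfonyl group on the alkene would help the dipole over the barrier. It expected the methyl group on C3 to push that barrier up somewhat. It guessed a single figure for the electronic barrier above the separated molecules.

Now the calculation, and first the two distances. The optimised transition state has C1-C2 measuring 2.10 Å at the transition state. The forecast of 2.18 Å for C1-C2 came out 0.08 Å too long, which counts as a hit. For the other new bond the calculation shows N5-C3 measuring 2.35 Å. On this distance, the forecast of 2.55 Å for N5-C3 came out 0.20 Å too long. The path ends with C1-C2 measuring 1.55 Å at the product end of the path and N5-C3 measuring 1.42 Å.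

What motion belongs to this saddle point? The calculation finds a single imaginary frequency of 370i cm-1. Of the stretching of the two forming bonds in the imaginary mode, C1-C2 makes up 81%.

How far have the bonds come? The charges are IAO charges and the bond orders are of Wiberg's kind, in the IAO basis, at B3LYP-D3(BJ)/def2-SVP. The new bonds stand at a bond order of 0.43 for C1-C2 at the transition state and a bond order of 0.24 for N5-C3. Beside them stand a bond order of 1.36 for C1-N8 and a bond order of 1.50 for C2-C3. C1-C2 has made 43% of its change in bond order, and N5-C3 has made 24% of its change in bond order. The two forming bonds have made 33% of their change in bond order on average. The step has a synchronicity of 0.71 at the transition state. Along the path the bonds change in one stage. As to the position of the saddle point on the path, the blind forecast that the transition state would be early holds: the transition state is early.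

What do the ends of the dipole carry? The nitrogen end shows -0.37 e on N5 at the reactant end of the path and -0.32 e on N5 at the transition state. The carbon end shows -0.19 e on C1 at the reactant end of the path and -0.15 e on C1 at the transition state.

What does the climb cost? Energies are given in electronic energy at ωB97M-V/def2-TZVP//B3LYP-D3(BJ)/def2-SVP in the gas phase and a barrier is counted from the separated molecules, unless something else is named. The reshaping of the first partner costs 12.7 kcal/mol of electronic energy to distort partner A into its transition-state shape at B3LYP-D3(BJ)/def2-SVP in the gas phase. Next comes 11.9 kcal/mol of electronic energy to distort partner B into its transition-state shape at B3LYP-D3(BJ)/def2-SVP in the gas phase. Against these stands an electronic interaction energy of -29.0 kcal/mol between the two distorted partners at the transition state at B3LYP-D3(BJ)/def2-SVP in the gas phase. Over the whole step the calculation gives a -49.5 kcal/mol reaction energy between the separate, relaxed molecules of the two sides, in electronic energy at ωB97M-V/def2-TZVP//B3LYP-D3(BJ)/def2-SVP in the gas phase. The climb itself comes out as a 3.3 kcal/mol barrier above the separated molecules, in electronic energy at ωB97M-V/def2-TZVP//B3LYP-D3(BJ)/def2-SVP in the gas phase. The blind forecast of 13.0 kcal/mol for the barrier in electronic energy above the separated molecules at ωB97M-V/def2-TZVP//B3LYP-D3(BJ)/def2-SVP in the gas phase came out 9.7 kcal/mol too high.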